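`N#C[C@H:8]1[C:7](=O)[CH:2]=[C:4]1c1ccccn1`

A cyano group and a hydrogen on C8, a pyridine ring on C4, a ketone oxygen on C7, a lone hydrogen on C2: that is what sits on the reacting atoms in `N#C[C@H:8]1[C:7](=O)[CH:2]=[C:4]1c1ccccn1>>N#C/[CH:8]=[C:4](\c1ccccn1)[CH:2]=[C:7]=O`. The step drawn here, read from left to right, is an electrocyclic ring opening of a cyclobutenone to a vinylketene.

Note to self, walk the ring in order. The reactant, `N#C[C@H:8]1[C:7](=O)[CH:2]=[C:4]1c1ccccn1`, is a ring of four carbons: C8, C7, C2, C4 and back to C8. C7 is the carbonyl carbon, with its oxygen on a double bond and C8 and C2 as its ring neighbours. C2 and C4 share the one double bond of the ring. C4 has no hydrogen: beyond C2 and C8, its third partner is the pyridine ring, attached through the ring carbon next to the pyridine nitrogen. C8 is the one saturated ring atom, and it is a stereocentre, drawn with a defined configuration. The cyano group and the pyridine ring therefore stand on neighbouring ring atoms, while the carbonyl carbon lies between C8 and C2.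

Every one of the four ring bonds changes, and nothing changes in the pyridine ring or the cyano group. It's one molecule in and one molecule out, an isomer of the reactant. C7-C8 breaks, and the ring is open. No bond forms between atoms that were apart. C2-C4 drops to a single bond. C7-C2 rises to a double bond, which gives C7 double bonds to both C2 and its oxygen: that's the ketene end of `N#C/[CH:8]=[C:4](/[CH:2]=[C:7]=O)c1ccccn1`. C4-C8 rises to a double bond, drawn with the cyano group and the pyridine ring on the same side of it. The stereocentre at C8 is gone.

In this class one molecule passes through the saddle point; level, geometries and harmonic frequencies: B3LYP-D3(BJ)/def2-SVP; an ideal gas, 298.15 K, 1 atm; barriers count from the minimum at the reactant end of the path. A Gibbs free energy of activation adds to the electronic barrier the changes in zero-point energy, thermal enthalpy and, times minus the temperature, entropy. 17.0 kcal/mol in electronic energy, 15.6 kcal/mol in free energy: a correction of -1.4 kcal/mol. 96 reactions counted for the class: a median correction of -1.4 kcal/mol, four in five between -2.0 kcal/mol and -1.0 kcal/mol; here it lies inside that range. A margin of 0.6 kcal/mol around the electronic barrier less 1.4 kcal/mol took in at least four in five of these reactions: keep it for a further reaction. For this reaction the median correction gives 15.6 kcal/mol, the computed barrier 15.6 kcal/mol: a gap of 0.0 kcal/mol, inside the margin.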